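`Brc1ccc(C2([S@H+:4][SiH2-:9])CC2)cc1>>Brc1ccc(C2([S:4][SiH3:9])CC2)cc1`

`CC(C)(C)C1([S@@H+:4][SiH2-:9])CC1>>CC(C)(C)C1([S:4][SiH3:9])CC1`

The two reactions drawn here belong to one class: read from left to right, each is a shift of a hydrogen from sulfur to silicon in the Lewis adduct of a silylene with a single thiol molecule, the second half of the insertion into the S-H bond, computed in the gas phase.

What stays the same in both reactions is the reacting core: sulfur S4 carries hydrogen H4 and is bonded to silicon Si9, which has two hydrogens of its own. As drawn, S4 bears a formal plus charge and Si9 a formal minus charge. S4 is also attached to a carbon that belongs to a saturated ring. That ring has three carbons. Now the bond changes, the same for both reactions: a new Si9-H4 bond forms, and the S4-H4 bond breaks. Si9-S4 is drawn as a single line on both sides.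

The one changed group is the remaining substituent on the ring carbon attached to S4. In the 4-bromophenyl member it is a benzene ring with bromine at the para position; in the tert-butyl member it is a carbon carrying three methyl groups. Either way, the group sits next to S4, on a ring carbon that keeps all four of its bonds. Each product has no formal charges: S4 has two bonds, one to the ring carbon and one to Si9, and Si9 carries three hydrogens, the former H4 among them.

Electronic energy and the gas phase apply to every barrier here; two barriers that lie 1.0 kcal/mol or less apart count as too close to call; for either member a barrier is the height above the reactant at its lowest located minimum; no structure is optimised anew for either level: the geometries are those of B3LYP-D3(BJ)/def2-SVP.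

At M06-2X/def2-TZVP the barrier is 18.4 kcal/mol for the 4-bromophenyl member and 20.8 kcal/mol for the tert-butyl member; the 4-bromophenyl member's is the lower by 2.4 kcal/mol.

At ωB97M-V/def2-TZVP one finds a barrier of 19.6 kcal/mol for the 4-bromophenyl member and of 21.8 kcal/mol for the tert-butyl member: the two lie 2.2 kcal/mol apart, and the 4-bromophenyl member has the lower barrier.

From M06-2X/def2-TZVP to ωB97M-V/def2-TZVP the 4-bromophenyl member's barrier moves by +1.2 kcal/mol and the tert-butyl member's by +1.0 kcal/mol; the tert-butyl member's barrier less the 4-bromophenyl member's makes a gap of +2.4 kcal/mol before the change and of +2.2 kcal/mol after, a move of 0.2 kcal/mol.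

For the 123 pairs counted in this class, which 117 reactions make up, the sizes of the moves have these medians: 1.1 kcal/mol for a barrier, 0.1 kcal/mol for a gap; for eight of ten gaps the move is 0.3 kcal/mol or less; the order that is called at M06-2X/def2-TZVP, in 61 pairs, stands at ωB97M-V/def2-TZVP in 57, is turned round in none and is too close to call in 4; this pair is one of those counted.

For a further pair of this class, the gap at ωB97M-V/def2-TZVP is estimated as the gap at M06-2X/def2-TZVP, plus or minus 0.3 kcal/mol in eight cases of ten; a single barrier is another matter: its median move, 1.1 kcal/mol, is at least twice the gap's, 0.1 kcal/mol; what is counted is what the change of level does to a pair's gap, not the error of either level.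

Worked on this pair: a move of 0.2 kcal/mol, within the allowance of 0.3 kcal/mol; the pair's order holds: the 4-bromophenyl member has the lower barrier at M06-2X/def2-TZVP and at ωB97M-V/def2-TZVP.

How often such an estimate holds was counted on some computed cases of the class; for further cases it may hold less often.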